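Two bonds have to form in `c1ccc([N-:8][N+:3]#[CH:6])cc1.C[C@H](C(F)F)[CH:9]=[O:5]>>C[C@H](C(F)F)[C@@H:9]1[N:8](c2ccccc2)[N:3]=[CH:6][O:5]1`: C6-O5 and N8-C9. As drawn, none breaks outright: O5-C9 drops to a single bond, and C6-N3, a triple bond on the left, stands as a double bond on the right. The step drawn here, read from left to right, is a 1,3-dipolar cycloaddition of a nitrile imine to a carbonyl group. Partner A is `[CH:6]#[N+:3][N-:8]c1ccccc1`, which bears N3, C6 and N8, and partner B is `C[C@@H]([CH:9]=[O:5])C(F)F`, which bears O5 and C9.

Which groups sit on or next to the reacting atoms? N8 carries a phenyl ring and C6 a single hydrogen. C9 is an aldehyde carbon, and its neighbour is a stereocentre bearing a methyl group and a difluoromethyl group. The product ring has five atoms: O5, C6, N3, N8 and C9.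

Does the path stop at an intermediate on its way to that ring? In the calculation, the path runs in one stage.

How long are the new contacts at the saddle point? The optimised structure has C6-O5 at 2.07 Å and N8-C9 at 2.17 Å at the transition state. The finished ring has a C6-O5 distance of 1.37 Å at the product end of the path and an N8-C9 distance of 1.46 Å.

How far have these bonds come, and what remains of those already present? Bond orders are Wiberg bond orders in the IAO basis and charges are IAO charges, at B3LYP-D3(BJ)/def2-SVP. The bond order of C6-O5 at the transition state, 0.26, and that of N8-C9, 0.31, are about the same. On average the two forming bonds stand at 27% of their change in bond order at the transition state. The step carries a synchronicity of 0.91 at the transition state. Among the bonds already present, the saddle point holds C6-N3 with a bond order of 2.18 at the transition state, O5-C9 with a bond order of 1.58 and N3-N8 with a bond order of 1.34.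

Where between reactant and product does this structure lie? The saddle point is early.

Which partner gives electrons to the other on the way there? Partner A has given up 0.14 e of charge at the transition state, and partner B has taken up 0.14 e of charge at the transition state.

How high is the barrier? Unless the sentence names something else, read every energy as electronic energy at ωB97M-V/def2-TZVP on geometries from B3LYP-D3(BJ)/def2-SVP in the gas phase and every barrier as measured from the complex of the two partners. In the calculation, the barrier in electronic energy above the complex of the two partners in the gas phase, always with the saddle point and the minima on both sides as optimised at B3LYP-D3(BJ)/def2-SVP, comes to 9.0 kcal/mol at B3LYP-D3(BJ)/def2-SVP, 9.8 kcal/mol at M06-2X/6-31G(d), 8.9 kcal/mol at PBE0-D3(BJ)/def2-TZVP, 10.3 kcal/mol at ωB97X-D/def2-SVP and 9.9 kcal/mol at ωB97M-V/def2-TZVP.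

What does it cost to bend each partner into shape? The electronic distortion energy of partner A at B3LYP-D3(BJ)/def2-SVP in the gas phase, 16.4 kcal/mol, is larger than that of partner B, 5.7 kcal/mol. Once bent, the two partners meet with an electronic interaction energy of -21.3 kcal/mol between the two distorted partners at the transition state at B3LYP-D3(BJ)/def2-SVP in the gas phase.

Where does the step end, with the ring closed? The calculation arrives at a reaction energy that comes to -50.3 kcal/mol in electronic energy between the minima at the two ends of the path at ωB97M-V/def2-TZVP//B3LYP-D3(BJ)/def2-SVP in the gas phase.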